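What would a forecaster think on seeing `C[C:8](O)=[O:4]` beside `C/[CH:5]=[CH:7]/O`, with `C[C@:8]1(O)[O:4][C@H:5](C)[C@H:7]1O` as the product? The forecaster thought of a four-centre union of two double bonds, and it reasoned that such a union should be electronically disfavoured.

Which bonds change between the drawn structures? C8-C7 forms and O4-C5 forms, so a ring of four atoms closes. C7-C5 drops to a single bond, and C8-O4 drops to a single bond as well. The product side is one molecule.

What did the forecaster make of the substituents? The forecaster reasoned that the hydroxyl group of the enol should push electron density toward C5. It reasoned that the pairing asked for would then be a mismatch of polarity, so that neither new bond should draw help from charge separation. The forecaster concluded that the barrier should stand accordingly, with some relief expected from the methyl groups.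

What did it expect of the two new bonds? The forecaster judged that the carbonyl carbon C8 would be the most electrophilic centre. It expected the carbon-carbon contact to be the tighter one at the saddle point, and it expected the oxygen-carbon contact to be the wider one.

Where did it place the transition state? The forecaster reasoned that the reactants should have to distort considerably before either bond is made. It therefore expected a late transition state, one that would look like the product.

What does the geometry of the saddle point show? The calculation gives 1.91 Å for C8-C7 and 2.08 Å for O4-C5 at the transition state.

How far has each new bond come? A word on the quantities is needed here: the charges are IAO charges and the bond orders are of Wiberg's kind, in the IAO basis, at B3LYP-D3(BJ)/def2-SVP on the data set's geometries. On the share of each: C8-C7 stands at 51% of its change in bond order at the transition state, and O4-C5 stands at 26% of its change in bond order. For the pair, the two forming bonds have made 39% of their change in bond order on average. For the other two ring bonds the calculation gives a bond order of 1.21 for C7-C5 and a bond order of 1.20 for C8-O4.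

How is the charge spread over the four ring atoms? The calculation puts 0.51 e on C8 and -0.66 e on O4. On the enol carbons it puts -0.06 e on C7 and 0.13 e on C5.

How high is the barrier? For the convention: what follows is electronic energy at B3LYP-D3/TZVP in the gas phase wherever nothing else is named, with each barrier counted from the separate reactants, each as the data set optimised it on its own. The energies are the RGD1 data set's own, at B3LYP-D3/TZVP; the set assigned the saddle point to this reaction with a trained classifier and reports no path followed from it at a DFT level; bond orders and charges are ours, at B3LYP-D3(BJ)/def2-SVP on the data set's geometries. The calculation gives a barrier of 53.2 kcal/mol in electronic energy at B3LYP-D3/TZVP in the gas phase (above the separate reactants, each as the data set optimised it on its own). For the two sides it gives a reaction energy of 4.3 kcal/mol in electronic energy at B3LYP-D3/TZVP in the gas phase (between the molecules of the two sides, each as the data set optimised it on its own). For the way back it gives a reverse barrier of 48.9 kcal/mol in electronic energy at B3LYP-D3/TZVP in the gas phase (above the product as the data set optimised it on its own).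

What became of the guesses? On the carbon-carbon distance: the blind forecast of 1.98 Å for C8-C7 at the transition state came out 0.07 Å too long, which counts as a hit. On the oxygen-carbon distance: the forecast of 2.12 Å for O4-C5 came out 0.04 Å too long, which counts as a hit. On the height of the saddle point: the blind forecast of 41.0 kcal/mol for the barrier in electronic energy at B3LYP-D3/TZVP in the gas phase (above the separate reactants, each as the data set optimised it on its own) came out 12.2 kcal/mol too low. On the look of the saddle point: the blind forecast that the transition state would be late does not hold: the transition state is early.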